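`[CH2:1]=[O+:8][O-:5].CC(C)(C)[CH:9]=[CH2:3]`

What does replacing the tert-butyl group on C9 by an isopropoxy group do to the barrier and to the transition state of this ring closure?

Both reactions share the partner `C=[O+][O-]`, the methylene end C3 of the double bond, and the list of bonds that change. The tert-butyl member is drawn as `[CH2:1]=[O+:8][O-:5].CC(C)(C)[CH:9]=[CH2:3]>>CC(C)(C)[C@@H:9]1[CH2:1][O:8][O:5][CH2:3]1`, and the isopropoxy member as `[CH2:1]=[O+:8][O-:5].CC(C)O[CH:9]=[CH2:3]>>CC(C)O[C@@H:9]1[CH2:1][O:8][O:5][CH2:3]1`. C1 and O5 are the two ends of the partner, with the formal positive charge on O8 and the formal negative charge on O5. C9 and C3 are the two carbons of the double bond. In both reactions C1-C9 forms and O5-C3 forms, while C1-O8 drops to a single bond and C9-C3 drops to a single bond. The transition state of each member has the exo shape.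

The one change is the group on C9, an atom that gains a bond, so the group sits directly on a reacting atom. The tert-butyl group is joined to C9 through a carbon, the isopropoxy group through an oxygen. What does this change do to the barrier? And what does it do to the two new bonds at the transition state?

What follows is electronic energy at ωB97M-V/def2-TZVP on geometries from B3LYP-D3(BJ)/def2-SVP in the gas phase wherever nothing else is named, with each barrier counted from the separated molecules. For the barrier, the calculation finds that from the tert-butyl member to the isopropoxy member the barrier in electronic energy above the separated molecules at ωB97M-V/def2-TZVP//B3LYP-D3(BJ)/def2-SVP in the gas phase goes up by 1.2 kcal/mol, from -0.2 kcal/mol to 1.0 kcal/mol.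

Now each transition state. The group stands on C9, and the bond to ask about now is C1-C9. In the optimised structures, C1-C9 at the transition state of the tert-butyl member, 2.45 Å, is longer than that bond at the transition state of the isopropoxy member, 2.30 Å. The next question concerns the bond at the far end of the partner, O5-C3: O5-C3 at the transition state of the tert-butyl member, 2.38 Å, is longer than that bond at the transition state of the isopropoxy member, 2.26 Å.

Bond orders are Wiberg bond orders in the IAO basis, at B3LYP-D3(BJ)/def2-SVP. How far have the new bonds come in each member? The mean share of their change in bond order that the two forming bonds have made at the transition state of the tert-butyl member, 20%, is smaller than that at the transition state of the isopropoxy member, 26%, and the transition state is early in both members. Which of the two new bonds has come further within each member? At the transition state of the tert-butyl member, C1-C9 and O5-C3 are about equally far along, and C1-C9 and O5-C3 are about equally far along at the transition state of the isopropoxy member. How evenly do they change? Here the calculation has the synchronicity at the transition state of the tert-butyl member, 0.96, and that at the transition state of the isopropoxy member, 0.95, are about the same.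

Where does each step end? For the ring products, the reaction energy in electronic energy between the separate, relaxed molecules of the two sides at ωB97M-V/def2-TZVP//B3LYP-D3(BJ)/def2-SVP in the gas phase for the tert-butyl member, -70.0 kcal/mol, is lower than that for the isopropoxy member, -66.4 kcal/mol. Turning to the second pair of barriers, the barrier in electronic energy above the separated molecules at B3LYP-D3(BJ)/def2-SVP in the gas phase for the tert-butyl member, -3.7 kcal/mol, and that for the isopropoxy member, -3.7 kcal/mol, are about the same.

And the O5-C3 distance at the transition state, beside the barrier in this pair?

In this pair the lower barrier in electronic energy above the separated molecules at ωB97M-V/def2-TZVP//B3LYP-D3(BJ)/def2-SVP in the gas phase goes with the longer O5-C3 distance at the transition state.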